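What could the forecaster see? Only the drawn structures, the list of changing bonds and the questions put to it. The reactants are `C[C:8](C)=[CH:1]N` and `C[CH2:6][O:4]N`, and the product is the one molecule `C[C:8](C)([O:4]N)[C@H:1](N)[CH2:6]C`. No energy, no length and no bond order of the calculation lay before it.

What do the drawings say by themselves? In the reactants C6 is bonded to O4, and C8 and C1 share a double bond. C1 bears an amino group, C8 bears two methyl groups, and O4 bears an amino group of its own. In the product the ethyl carbon sits on C1 and the oxygen on C8. Between the two pictures C6-C1 forms, O4-C8 forms and C6-O4 breaks, while C8-C1 drops to a single bond. The reacting atoms at the saddle point make up a ring of four atoms.

How did the forecaster reason toward a barrier? The forecaster judged the four-centre exchange to be a poorly matched orbital arrangement, so it expected a costly saddle point. It mistakenly thought that the amino group on C1 would make that carbon the natural partner for the ethyl carbon, though in an enamine the nucleophilic carbon is the far one, C8. On that premise, the forecaster reasoned that the methyl groups on C8 would steady the positive character arising there. It argued that a primary ethyl carbon should be a poor place for bond cleavage, and it thought that the tight ring would weigh on the barrier above all else.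

What did it picture for the geometry? The forecaster expected the new carbon-carbon contact to be stretched but engaged. It expected the ethyl-oxygen bond to be lengthened beyond its single-bond value. With both partial bonds at intermediate values, the forecaster concluded that the transition state would be central.

The saddle point and the energies are the RGD1 data set's: electronic energies at B3LYP-D3/TZVP in the gas phase, each side as the set optimised it, each molecule on its own. The set assigned the saddle point to this reaction with a trained classifier and reports no path followed from it at a DFT level. Bond orders (Wiberg, IAO basis) and IAO charges are ours, at B3LYP-D3(BJ)/def2-SVP on the set's geometries.

How long is the new carbon-carbon contact? The optimised saddle point has C6-C1 measuring 2.43 Å at the transition state. On that distance, the forecast of 2.20 Å for C6-C1 is 0.23 Å shorter than the calculated value.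

And the bond that breaks? The same structure shows C6-O4 measuring 2.17 Å. The forecast of 2.05 Å for C6-O4 is 0.12 Å shorter than the calculated value and counts as a hit.

What of the third bond of the ring? The oxygen's new contact appears as O4-C8 measuring 1.96 Å, and the bond orders include C8-C1 with a bond order of 1.39.

How far has each bond come? In shares of the change in bond order, C6-C1 has made 38% of its change in bond order, and O4-C8 has made 39% of its change in bond order. For the breaking bond, C6-O4 has made 62% of its change in bond order. The three forming and breaking bonds have made 47% of their change in bond order on average. Concerning the look of the saddle point, the blind forecast that the transition state would be central holds: the transition state is central.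

How do the two sides compare in energy? The calculation finds a reaction energy of -18.1 kcal/mol. For the way back there is a reverse barrier of 86.2 kcal/mol above the product.

How high is the climb in the forward direction? It comes out as a 68.1 kcal/mol barrier above the separate reactants. As for this height, the blind forecast of 45.0 kcal/mol for the barrier lies 23.1 kcal/mol under the calculated value. A second calculation, at the more reliable ωB97M-V/def2-TZVP//B3LYP-D3(BJ)/def2-SVP and with each molecule at its lowest located minimum, gives this step a forward barrier of 80.2 kcal/mol.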